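`CC(=O)[C@:8](C)([CH3:6])[N+:3](C)(C)[O-:5]`

H6-O5 has to form, and H6-C6 and C8-N3 have to break, in `CC(=O)[C@:8](C)([CH3:6])[N+:3](C)(C)[O-:5]>>CC(=O)[C:8](C)=[CH2:6].C[N:3](C)[OH:5]`. As drawn, from left to right, this step is a Cope elimination.

The left side is a single molecule, the amine oxide `CC(=O)[C:8](C)([CH3:6])[N+:3](C)(C)[O-:5]`. Its N3 carries a formal positive charge and is bonded to two methyl groups, to O5 and to C8, while O5 carries the formal negative charge and holds no hydrogen. Besides N3, C8 bears three carbon groups: an acetyl group, a methyl group and C6, a second methyl carbon, which holds H6 among its three hydrogens. The right side has two molecules, the unsaturated ketone `[CH2:6]=[C:8](C)C(C)=O` and the hydroxylamine `C[N:3](C)[OH:5]`. H6-O5 forms, giving the hydroxyl group of the hydroxylamine, in which N3 carries the two methyl groups and O5. H6-C6 and C8-N3 break. C6-C8 rises to a double bond, with C6 as a terminal methylene carbon and C8 bearing the acetyl group and the methyl group. Each product is neutral as drawn.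

The energies are electronic, in the gas phase; one set of geometries, optimised at B3LYP-D3(BJ)/def2-SVP, serves both levels; a reaction energy is the difference between the separate, relaxed molecules of the two sides. From B3LYP/def2-SVP to B3LYP-D3(BJ)/def2-SVP this step's reaction energy goes from -7.2 kcal/mol to 3.1 kcal/mol; the shift is +10.3 kcal/mol; so the reaction energy changes sign with the level. Among the 61 steps counted for this class, the same change of level shifts the reaction energy by +8.2 kcal/mol in the median, by +6.5 kcal/mol to +10.3 kcal/mol in eight of ten; this step is among those counted and lies at the upper end of that span. On a further step of the class, add 8.2 kcal/mol to its reaction energy at B3LYP/def2-SVP to estimate the one at B3LYP-D3(BJ)/def2-SVP, usually to within 2.1 kcal/mol (how far that span reaches from its median); the margin tells how well the one level can stand in for the other in this class, not how accurate either is. On this step: -7.2 kcal/mol plus 8.2 kcal/mol gives 1.0 kcal/mol; the calculation at B3LYP-D3(BJ)/def2-SVP has 3.1 kcal/mol; the difference, 2.1 kcal/mol, is inside the margin.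

How often such an estimate holds was counted on some computed cases of the class; for further cases it may hold less often.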